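`CC(C)/[CH:5]=[S+:4]/[O-:1].C[C:2](c1ncco1)=[CH2:8]`

An isopropyl group and one hydrogen sit on C5 of the sulfine, and a methyl group and an oxazole ring sit on C2 of the alkene, whose other carbon, C8, is a methylene end: `CC(C)/[CH:5]=[S+:4]/[O-:1].C[C:2](c1ncco1)=[CH2:8]>>CC(C)[C@@H:5]1[S:4][O:1][CH2:8][C@:2]1(C)c1ncco1`. The step drawn here, read from left to right, is a 1,3-dipolar cycloaddition of a sulfine (a thiocarbonyl oxide) to an alkene.

What does each molecule bring? The sulfine `CC(C)/[CH:5]=[S+:4]/[O-:1]` offers a chain of three atoms, C5, S4 and O1. C5 is double-bonded to S4, which carries a formal positive charge, and S4 is single-bonded to O1, which carries a formal negative charge. The two ends of this chain are C5 and O1. The alkene `[CH2:8]=[C:2](C)c1ncco1` has its double bond between C2 and C8. C2 carries no hydrogen and C8 carries two. The oxazole ring is joined to C2 through the ring carbon that stands between the ring nitrogen and the ring oxygen.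

Which atoms meet? C5 bonds to C2, and O1 bonds to C8, so two bonds form: C5-C2 and O1-C8. C5-S4 drops to a single bond, and C2-C8 drops to a single bond. At the saddle point the reacting atoms form a ring of five atoms, and the shape is exo. Endo and exo go by the alkene's methyl group here, and not by its aryl group.

What is new in the product? The product `CC(C)[C@@H:5]1[S:4][O:1][CH2:8][C@:2]1(C)c1ncco1` contains a new ring of five atoms, with sulfur and oxygen as neighbours, and it carries no formal charge. C5 and C2 are now stereocentres in that ring: C5 keeps its isopropyl group and hydrogen, and C2 keeps its methyl group and oxazole ring.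

Electronic energies in the gas phase, barriers from the separated molecules; both levels on geometries from B3LYP-D3(BJ)/def2-SVP. At B3LYP-D3(BJ)/def2-SVP this step's barrier is 6.4 kcal/mol, at ωB97M-V/def2-TZVP 18.4 kcal/mol: a move by +12.0 kcal/mol. The class's own record, 423 steps computed alike: a median move of +11.7 kcal/mol, eight of ten from +10.7 kcal/mol to +12.6 kcal/mol: this step lies inside that span. For a next step of this class computed alike: add the class's median to the barrier at B3LYP-D3(BJ)/def2-SVP and allow for 1.0 kcal/mol: so near the sum came to the barrier at ωB97M-V/def2-TZVP in eight of ten or more of these steps. Tried on this step: 18.1 kcal/mol expected, 18.4 kcal/mol found at ωB97M-V/def2-TZVP: off by 0.3 kcal/mol, inside the allowance.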